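Drawn as `c1coc([C@@H:2]([CH:8]=[CH2:5])[O:3][C:6]#[N:9])c1>>c1coc(/[CH:2]=[CH:8]\[CH2:5][N:9]=[C:6]=[O:3])c1`, the reactant carries three groups beside its hydrogen on the stereocentre C2: a furan ring, bonded through the ring carbon next to the furan oxygen; a vinyl group made up of C8 and C5; and an oxygen, O3, that leads on to a cyano group made up of C6 and N9. The step drawn here, read from left to right, is a [3,3]-sigmatropic rearrangement of an allylic cyanate or thiocyanate to an isocyanate or isothiocyanate. The reactant `[CH2:5]=[CH:8][C@@H:2]([O:3][C:6]#[N:9])c1ccco1` is an allylic cyanate: O3 is bonded to C2, C2 to the alkene carbon C8, and C8 to the terminal methylene carbon C5, while C6 stands between O3 and N9 with a triple bond to N9. Among the reacting atoms, C2 alone carries a group other than hydrogen: C8 bears one hydrogen, C5 two, C2 one hydrogen and the furan ring, and O3, C6 and N9 bear nothing further. None of the furan ring's bonds stands among those that change. The three carbons C2, C8 and C5 make up the allyl unit, and O3, C6 and N9 the cyanate unit. One bond breaks, O3-C2, and one forms, N9-C5; these two bonds link the two units at opposite ends of each. Four further bonds change their order: C6-O3 rises to a double bond, C2-C8 rises to a double bond, N9-C6 drops from a triple to a double bond, and C8-C5 drops to a single bond. At the saddle point the reacting atoms form a ring of six atoms. The product `[O:3]=[C:6]=[N:9][CH2:5]/[CH:8]=[CH:2]\c1ccco1` has an isocyanate group on the methylene carbon C5, attached through N9, and a new alkene between C2 and C8, drawn with the furan ring and C5 on the same side. B3LYP-D3(BJ)/def2-SVP, gas phase, for energies, geometries and harmonic frequencies alike; in this class one molecule passes through the saddle point, and both barriers count from the reactant at its lowest located minimum. Zero-point energy is what a molecule's vibrations keep at absolute zero; a barrier takes in its change from starting point to saddle point. In electronic energy 7.9 kcal/mol, with zero-point energy 7.1 kcal/mol: this reaction's correction comes to -0.8 kcal/mol. Four in five of 168 counted reactions of the class show a correction from -1.4 kcal/mol to -0.6 kcal/mol, median -0.9 kcal/mol. For a further reaction of the class: its electronic barrier less 0.9 kcal/mol, margin 0.5 kcal/mol: enough in at least four of five counted reactions. What the median correction gives here, 7.0 kcal/mol, misses the computed 7.1 kcal/mol by 0.1 kcal/mol: inside the margin.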